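In `CC(=O)N(C)[c:4]1nc[cH:8][n:5][n:7]1.c1coc([C:1]#[CH:6])n1>>CC(=O)N(C)[c:4]1nc[cH:8][c:1](-c2ncco2)[cH:6]1.[N:5]#[N:7]`, C4-C6 and C8-C1 form, and C4-N7 and N5-C8 break. The six-membered ring of `CC(=O)N(C)[c:4]1nc[cH:8][n:5][n:7]1` holds three nitrogen atoms. The amide nitrogen stands on C4, and C8 carries a hydrogen. The alkyne `[CH:6]#[C:1]c1ncco1` has a hydrogen on C6 and the oxazole ring on C1. Thus the terminal carbon C6 ends up bonded to C4, and C1 ends up bonded to C8. N5 and N7 are neighbours in the ring; once freed from C8 and C4, they leave as dinitrogen, `N#N`. What stays behind is the ring of `CC(=O)N(C)[c:4]1[cH:6][c:1](-c2ncco2)[cH:8]cn1`, with the oxazole on C1. Do the two new bonds and the loss of dinitrogen belong to one kinetic step or to two? How high is the barrier, and from where is it counted?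

The step drawn here, read from left to right, is a Diels-Alder reaction of a triazine or pyridazine with an alkyne in which dinitrogen leaves in the same kinetic step. From the saddle point the path followed at this level leads down to the aromatic ring and dinitrogen and passes the bicyclic adduct's geometry without stopping at a minimum.

A number for the height of the saddle point needs a stated convention. The setting, unless another is named: electronic energy, ωB97M-V/def2-TZVP//B3LYP-D3(BJ)/def2-SVP, the gas phase; a barrier is measured from the separated molecules. The calculation gives a 21.1 kcal/mol barrier at ωB97M-V/def2-TZVP//B3LYP-D3(BJ)/def2-SVP in the gas phase, in electronic energy, above the separated molecules. The two partners also form a complex, and this minimum at the reactant end of the path offers a second starting point. The same saddle point carries a 28.4 kcal/mol barrier at ωB97M-V/def2-TZVP//B3LYP-D3(BJ)/def2-SVP in the gas phase, in electronic energy, above the complex of the two partners. How far apart do the two zeros lie? Counted from the complex of the two partners the barrier in electronic energy at B3LYP-D3(BJ)/def2-SVP in the gas phase is 8.6 kcal/mol higher than counted from the separated molecules. One caution: in a basis of this size each partner borrows the other's basis functions once the two are close, which lowers the complex and the transition state by a few kcal/mol against the separated molecules (basis-set superposition).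

Now the geometries stay fixed and the method changes. What becomes of the barrier? Level after level on the same structures (the saddle point and the minima on both sides, from B3LYP-D3(BJ)/def2-SVP), the barrier in electronic energy above the separated molecules in the gas phase reads 18.0 kcal/mol at B3LYP-D3(BJ)/def2-SVP, 21.9 kcal/mol at M06-2X/def2-TZVP, 17.2 kcal/mol at PBE0-D3(BJ)/def2-TZVP, 22.4 kcal/mol at ωB97X-D/6-311+G(d,p) and 21.1 kcal/mol at ωB97M-V/def2-TZVP. Taken one by one, going from B3LYP-D3(BJ)/def2-SVP to M06-2X/def2-TZVP//B3LYP-D3(BJ)/def2-SVP, in electronic energy in the gas phase, raises the barrier, counted from the separated molecules, by 3.9 kcal/mol. Likewise, going from B3LYP-D3(BJ)/def2-SVP to ωB97X-D/6-311+G(d,p)//B3LYP-D3(BJ)/def2-SVP, in electronic energy in the gas phase, raises the barrier, counted from the separated molecules, by 4.4 kcal/mol. For the third comparison, going from B3LYP-D3(BJ)/def2-SVP to PBE0-D3(BJ)/def2-TZVP//B3LYP-D3(BJ)/def2-SVP, in electronic energy in the gas phase, moves the barrier, counted from the separated molecules, by 0.8 kcal/mol, which counts as about the same.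

The last thing varied is the surrounding continuum, and four models come in. For this saddle point, the barrier, counted from the separated molecules, rises by 1.8 kcal/mol on the way from the gas phase into a conductor-like polarizable continuum model of acetonitrile, at B3LYP-D3(BJ)/def2-SVP, in electronic energy. Next, the barrier, counted from the separated molecules, rises by 4.0 kcal/mol on the way from the gas phase into the SMD (solvation model based on density) continuum model of acetonitrile, at B3LYP-D3(BJ)/def2-SVP, in electronic energy. Then the barrier, counted from the separated molecules, moves by 1.0 kcal/mol, which counts as about the same, on the way from the gas phase into a conductor-like polarizable continuum model of toluene, at B3LYP-D3(BJ)/def2-SVP, in electronic energy. In the fourth model, the barrier, counted from the separated molecules, rises by 4.2 kcal/mol on the way from the gas phase into the SMD (solvation model based on density) continuum model of toluene, at B3LYP-D3(BJ)/def2-SVP, in electronic energy.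

Where does the step lead? The step has a reaction energy of -99.8 kcal/mol at ωB97M-V/def2-TZVP//B3LYP-D3(BJ)/def2-SVP in the gas phase, in electronic energy, between the minima at the two ends of the path. The path also shows a reaction energy of -96.1 kcal/mol at B3LYP-D3(BJ)/def2-SVP in the gas phase, in electronic energy, between the minima at the two ends of the path.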